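For the step `C[C:2](=O)[N:3](C)[C:4]1(C)C[CH:5]1C>>C[C:2](=O)[CH:5](C)C/[C:4](C)=[N:3]\C`, which bonds change between which atoms, and what does the calculation give for its barrier?

At the saddle point the reacting atoms C2, N3, C4 and C5 form a ring of four atoms. What changes in this step is this: a carbon-carbon bond forms, a carbon-carbon bond breaks, a carbon-nitrogen bond breaks and a carbon-nitrogen single bond becomes a double bond; the class of this step holds steps that start from one molecule, taken from two public data sets and computed anew, that share one pattern of such changes with it. Of a structure only the changing bonds, and which of them have an atom in common, decide on membership; 10 non-hydrogen atoms is the largest member's size.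

The reactant is a tertiary amide built on a cyclopropane. C2 is the carbonyl carbon of an acetyl group and bears its oxygen and a methyl group. N3, the amide nitrogen, is bonded to C2 and C4 and carries a methyl group of its own. C4 is a quaternary ring carbon, bonded to N3, a methyl group, the ring methylene and C5. C5 is the neighbouring ring carbon, with one hydrogen, a methyl group and a bond to the same methylene. The drawn ring has three carbon atoms: C4, C5 and the methylene carbon.

In the step, C4-C5 breaks, and the three-membered ring is lost with it. N3-C2 breaks, which takes the acetyl group off the nitrogen. C5-C2 forms as the new carbon-carbon bond. C4-N3 rises to a double bond. The product is an open-chain ketone that also contains an imine: C2 is now the ketone carbon on C5, and the methylene links C5 to the imine carbon C4.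

Measured from the minimum at the reactant end of the path, the two barriers share one level, B3LYP-D3(BJ)/def2-SVP in the gas phase, which also gave geometries and harmonic frequencies; in this class one molecule passes through the saddle point. Vibrations keep half a quantum each even at absolute zero: the zero-point energy; its change on the way to the saddle point goes into the barrier. This step has an electronic barrier of 78.9 kcal/mol; with zero-point energy it stands at 76.1 kcal/mol: a correction of -2.8 kcal/mol. Counted over 151 of the class's steps, the correction has a median of -3.2 kcal/mol; the middle four fifths reach from -4.2 kcal/mol to -2.4 kcal/mol; the step told here lies inside that range. With only the electronic barrier of a further step in hand: take off 3.2 kcal/mol, keep 1.0 kcal/mol as margin; at least four of five counted steps lay inside. Applied here the rule yields 75.7 kcal/mol, the calculation 76.1 kcal/mol; that leaves 0.4 kcal/mol, which is inside the margin.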